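`CO[C:9]([CH:4]=[CH2:6])=[CH2:7].O=[N+]([O-])/[CH:8]=[CH:1]/C(F)(F)F`

The forecaster thought of two groups on seeing the structures: the methoxy group on C9 and the nitro group on C8. The second molecule also carries a trifluoromethyl group on C1. The step to be read is `CO[C:9]([CH:4]=[CH2:6])=[CH2:7].O=[N+]([O-])/[CH:8]=[CH:1]/C(F)(F)F>>CO[C:9]1=[CH:4][CH2:6][C@H:8]([N+](=O)[O-])[C@@H:1](C(F)(F)F)[CH2:7]1`. The step drawn here, read from left to right, is a Diels-Alder reaction. Partner A is `[CH2:6]=[CH:4][C:9](=[CH2:7])OC`, which bears C4, C6, C7 and C9, and partner B is `O=[N+]([O-])/[CH:8]=[CH:1]/C(F)(F)F`, which bears C1 and C8.

Which bonds change? Reading the drawing, C6 joins C8 and C7 joins C1, so two bonds form, C6-C8 and C7-C1, and a six-membered ring closes. C4-C9 rises to a double bond. C6-C4, C9-C7 and C8-C1 each drop to a single bond. The nitro group stays on C8 and the trifluoromethyl group stays on C1, and these two carbons are neighbours in the new ring.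

How would the two new bonds divide the work? The forecaster pictured the methoxy group as a donor on an internal carbon of partner A. It reasoned that C7, the terminus next to that carbon, would carry the largest share of the highest filled orbital and would be the most nucleophilic site. The forecaster argued that the nitro group on C8 would make the remote C1 the most electrophilic site. It reasoned that the trifluoromethyl group on C1 would pull further electron density away. The pairing of C7 with C1 should therefore dominate the step. C7-C1 was expected to be short at the transition state, and C6-C8 was expected to remain long.

What of the barrier and the position of the transition state? The forecaster argued that donor and acceptor were well matched and that this should keep the barrier down. The forecaster inferred from the long C6-C8 that the transition state would be early and closer to the separated reactants than to the product.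

What does the calculation find at the saddle point? It locates an exo transition state, in which the reacting atoms form a ring of six atoms, with a single imaginary frequency of 363i cm-1. The path runs in one stage.

How long are the two new bonds there? The optimised structure has C7-C1 measuring 2.07 Å at the transition state. The forecast of 2.05 Å for C7-C1 was 0.02 Å too short, which counts as a hit. The second new bond stands with C6-C8 measuring 2.57 Å. The forecast of 2.75 Å for C6-C8 was 0.18 Å too long. For scale, the path ends with C6-C8 measuring 1.54 Å at the product end of the path and C7-C1 measuring 1.55 Å.

By bond order is meant the Wiberg bond order in the IAO basis, by charge the IAO charge, at B3LYP-D3(BJ)/def2-SVP. With that meaning, how far have the bonds come? The two new bonds show a bond order of 0.46 for C7-C1 at the transition state and a bond order of 0.19 for C6-C8. Of the bonds drawn double in the reactants, the same structure shows a bond order of 1.41 for C8-C1, a bond order of 1.68 for C6-C4 and a bond order of 1.36 for C9-C7. The inner link of partner A shows a bond order of 1.23 for C4-C9. C7-C1 has covered 45% of the way to its product bond order, and C6-C8 has covered 18% of the way to its product bond order. On average the two forming bonds stand at 32% of their change in bond order. The blind forecast that the transition state would be early holds: this is an early transition state.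

Which way does charge move between the two molecules? Partner A has given up 0.28 e of charge at the transition state, and partner B has taken up 0.28 e of charge at the transition state. The frontier orbitals of the separate molecules give the matching comparison: the gap from the HOMO of partner B to the LUMO of partner A at B3LYP-D3(BJ)/def2-SVP, 7.9 eV, is larger than the gap from the HOMO of partner A to the LUMO of partner B at B3LYP-D3(BJ)/def2-SVP, 2.7 eV.

What does it cost to bring the two molecules into this arrangement? Each must change its shape. The electronic distortion energy of partner B at B3LYP-D3(BJ)/def2-SVP in the gas phase, 14.2 kcal/mol, is smaller than that of partner A, 15.4 kcal/mol. Against this distortion stands an electronic interaction energy of -27.8 kcal/mol between the two distorted partners at the transition state at B3LYP-D3(BJ)/def2-SVP in the gas phase.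

That leaves the energies of the whole path. The setting, unless another is named: electronic energy, ωB97M-V/def2-TZVP//B3LYP-D3(BJ)/def2-SVP, the gas phase, with a barrier measured from the separated molecules. Where does the path end? It ends with a reaction energy of -55.4 kcal/mol between the separate, relaxed molecules of the two sides, in electronic energy at ωB97M-V/def2-TZVP//B3LYP-D3(BJ)/def2-SVP in the gas phase. And how high is the pass on the way there? The computed path has a barrier of 11.1 kcal/mol above the separated molecules, in electronic energy at ωB97M-V/def2-TZVP//B3LYP-D3(BJ)/def2-SVP in the gas phase. The blind forecast of 13.0 kcal/mol for the barrier in electronic energy above the separated molecules at ωB97M-V/def2-TZVP//B3LYP-D3(BJ)/def2-SVP in the gas phase was 1.9 kcal/mol too high, which counts as a hit.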